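Student: how high is the barrier when `COc1ccoc1` adds to `C=C[N+](=O)[O-]`, and does the number depend on the level that is named with it?

Tutor: Start from the structures as drawn, `CO[c:9]1[cH:6][cH:7]o[cH:1]1` and `O=[N+]([O-])[CH:5]=[CH2:8]`. The ring of the furan holds five atoms. Its oxygen is flanked by C7 and C1. The methoxy group stands on C9, which is joined to C1 on one side and to C6 on the other. In the alkene the nitro group stands on C5, and C8 is the methylene end.

Now read the product, `CO[C:9]1=[CH:6][C@@H:7]2O[C@H:1]1[CH2:8][C@@H:5]2[N+](=O)[O-]`. C7-C5 forms and C1-C8 forms. The carbon that bears the nitro group is thus joined to the ring carbon away from the methoxy group, and the methylene end to the ring carbon next to it. C7-C6 drops to a single bond, C9-C1 drops to a single bond, C5-C8 drops to a single bond, and C6-C9 rises to a double bond. At the saddle point the reacting atoms form a ring of six atoms, and its shape is endo. The saddle point and the minima on both sides were optimised at B3LYP-D3(BJ)/def2-SVP in the gas phase. Every other level named below is a single point on those geometries.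

That leaves three questions. How high is the barrier at the geometry's own level? What does each of the other levels give for it? And how does each of them stand against the geometry's own level?

A convention is needed before any energy: energies are given in electronic energy at B3LYP-D3(BJ)/def2-SVP in the gas phase, unless something else is named, and a barrier is counted from the separated molecules.

For the barriers, with the saddle point and the minima on both sides kept as optimised at B3LYP-D3(BJ)/def2-SVP, the barrier in electronic energy above the separated molecules in the gas phase comes to 1.4 kcal/mol at B3LYP-D3(BJ)/def2-SVP, 9.9 kcal/mol at B3LYP/def2-SVP, 3.9 kcal/mol at M06-2X/6-311+G(d,p), 2.3 kcal/mol at PBE0-D3(BJ)/def2-TZVP and 4.6 kcal/mol at ωB97X-D/def2-SVP.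

The reaction energies come next, in the same order of levels. For the geometry's own level the calculation finds a -20.2 kcal/mol reaction energy in electronic energy between the separate, relaxed molecules of the two sides at B3LYP-D3(BJ)/def2-SVP in the gas phase. The next level yields a -12.4 kcal/mol reaction energy in electronic energy between the separate, relaxed molecules of the two sides at B3LYP/def2-SVP//B3LYP-D3(BJ)/def2-SVP in the gas phase. Then comes a -24.1 kcal/mol reaction energy in electronic energy between the separate, relaxed molecules of the two sides at M06-2X/6-311+G(d,p)//B3LYP-D3(BJ)/def2-SVP in the gas phase. The fourth entry is a -25.7 kcal/mol reaction energy in electronic energy between the separate, relaxed molecules of the two sides at PBE0-D3(BJ)/def2-TZVP//B3LYP-D3(BJ)/def2-SVP in the gas phase. The fifth is a -26.1 kcal/mol reaction energy in electronic energy between the separate, relaxed molecules of the two sides at ωB97X-D/def2-SVP//B3LYP-D3(BJ)/def2-SVP in the gas phase.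

Now the shifts of the barrier, level by level. Set against B3LYP-D3(BJ)/def2-SVP, B3LYP/def2-SVP//B3LYP-D3(BJ)/def2-SVP raises the barrier, counted from the separated molecules, by 8.4 kcal/mol, both in electronic energy in the gas phase. Set against B3LYP-D3(BJ)/def2-SVP, M06-2X/6-311+G(d,p)//B3LYP-D3(BJ)/def2-SVP raises the barrier, counted from the separated molecules, by 2.5 kcal/mol, both in electronic energy in the gas phase. Set against B3LYP-D3(BJ)/def2-SVP, PBE0-D3(BJ)/def2-TZVP//B3LYP-D3(BJ)/def2-SVP moves the barrier, counted from the separated molecules, by 0.8 kcal/mol, which counts as about the same, both in electronic energy in the gas phase. Set against B3LYP-D3(BJ)/def2-SVP, ωB97X-D/def2-SVP//B3LYP-D3(BJ)/def2-SVP raises the barrier, counted from the separated molecules, by 3.2 kcal/mol, both in electronic energy in the gas phase.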